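The forecaster could see the structures, the bonds that change, the level and the medium, and it could see no number from the calculation. The step in front of it was this one: `C[C@@:3](c1c(F)c(F)c(F)c(F)c1F)([CH2:6][CH:7]=[CH2:5])[CH:8]=[CH2:9]>>C/[C:3](c1c(F)c(F)c(F)c(F)c1F)=[CH:8]\[CH2:9][CH2:5][CH:7]=[CH2:6]`.

The step drawn here, read from left to right, is a Cope rearrangement.

What does the drawing show? C3 is a quaternary carbon. It carries a methyl group, a pentafluorophenyl group, the methylene carbon C6 and the vinyl carbon C8. C6 is bonded to C7, which is doubly bonded to the terminal carbon C5, and C8 is doubly bonded to the terminal carbon C9. In the step, C5-C9 forms and C6-C3 breaks. C7-C6 and C3-C8 each rise to a double bond, while C5-C7 and C8-C9 each drop to a single bond.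

How high would the barrier be? The forecaster pictured the six carbons in a boat, with the two allyl halves eclipsed. It reasoned that this boat would cost a penalty over the chair. The forecaster argued that the methyl and aryl groups on C3 would pull the barrier back down, and it guessed a figure for the barrier.

How long would the two changing bonds be at the saddle point? The forecaster thought that both groups on C3 would stabilise partial radical or allylic character there. It expected the breaking C6-C3 to be longer than the forming C5-C9, and it guessed a length for each.

Where would the transition state stand along the path? The forecaster argued that the new C3-C8 double bond would stand in conjugation with the aryl ring and that the step should release energy. It expected a transition state central in character.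

How high is the climb? Unless something else is named, an energy here is an electronic energy with zero-point energy at ωB97M-V/def2-TZVP on geometries from B3LYP-D3(BJ)/def2-SVP in the gas phase and a barrier is counted from the minimum at the reactant end of the path. This step's numbers are for its boat transition state. The calculation gives a barrier that comes to 40.1 kcal/mol in electronic energy with zero-point energy above the minimum at the reactant end of the path at ωB97M-V/def2-TZVP//B3LYP-D3(BJ)/def2-SVP in the gas phase. The blind forecast of 34.0 kcal/mol for the barrier in electronic energy with zero-point energy above the minimum at the reactant end of the path at ωB97M-V/def2-TZVP//B3LYP-D3(BJ)/def2-SVP in the gas phase came out 6.1 kcal/mol too low.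

Now the distances. For the bond that breaks, the optimised structures set a C6-C3 distance of 1.57 Å at the reactant end of the path beside a C6-C3 distance of 2.33 Å at the transition state. The forecast of 2.32 Å for C6-C3 came out 0.01 Å too short, which counts as a hit.

For the bond that forms, the path holds a C5-C9 distance of 1.55 Å at the product end of the path and a C5-C9 distance of 2.38 Å at the transition state. The forecast of 2.20 Å for C5-C9 came out 0.18 Å too short. C5-C9 at the transition state, 2.38 Å, is longer than C6-C3, 2.33 Å.

What motion carries the molecule across the saddle point? The optimised structure has a single imaginary frequency of 414i cm-1. C5-C9 makes up 51% of the stretching of the two forming and breaking bonds in the imaginary mode, and C6-C3 makes up 49% of the stretching of the two forming and breaking bonds in the imaginary mode.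

Next, the bonds themselves: charges are IAO charges and bond orders are Wiberg bond orders in the IAO basis, at B3LYP-D3(BJ)/def2-SVP. The saddle point has a C5-C9 bond order of 0.30 at the transition state and a C6-C3 bond order of 0.34. It also has a C7-C6 bond order of 1.46 and a C3-C8 bond order of 1.36. Then come a C5-C7 bond order of 1.52 and a C8-C9 bond order of 1.55. C5-C9 has covered 31% of the way to its product bond order, and C6-C3 has covered 64% of the way to its product bond order. On average the two forming and breaking bonds stand at 47% of their change in bond order. The blind forecast that the transition state would be central holds: the saddle point is central.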